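`[H]/N=[C:1](\C)[C@@H:3](C)[CH2:9][OH:5]`

Which bonds have to be made and broken among C1, C3, C9 and O5 in `[H]/N=[C:1](\C)[C@@H:3](C)[CH2:9][OH:5]>>C[CH:3]=[CH2:9].[H]/N=[C:1](\C)[OH:5]`? In this step, as in every member of its class, a carbon-oxygen bond forms, a carbon-carbon bond breaks, a carbon-oxygen bond breaks and a carbon-carbon single bond becomes a double bond; the members are steps that start from one molecule, all from two public data sets and recomputed here. Of a structure only the changing bonds, and which of them have an atom in common, decide on membership; 10 non-hydrogen atoms is the largest member's size.

What is the starting molecule? It is a single open-chain molecule with no ring. C1 is the carbon of an imine: it is double-bonded to a nitrogen that carries one hydrogen, and it bears a methyl group and C3.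

What sits at the other reacting atoms? C3 is a stereocentre with one hydrogen, a methyl group, C1 and C9. C9 is a methylene carbon bonded to O5, and O5 is the oxygen of a primary alcohol, with its own hydrogen.

Which bonds change at the oxygen and at C1? C1-O5 forms, while C9-O5 and C3-C1 break. At the saddle point, C1, C3, C9 and O5 form a ring of four atoms.

What comes out? Two molecules leave the step. One is propene, `[CH2:9]=[CH:3]C`, with a new double bond between C3, which bears the methyl group and one hydrogen, and C9, now a terminal methylene carbon. The other is `[H]/N=[C:1](\C)[OH:5]`, where C1 now bears the hydroxyl group of O5.

Gas phase, electronic energies, barriers from the minimum at the reactant end of the path; the geometries come from B3LYP-D3(BJ)/def2-SVP.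

The barrier of this step: 81.2 kcal/mol at B3LYP-D3(BJ)/def2-SVP; 83.1 kcal/mol at ωB97M-V/def2-TZVP; the move, +1.9 kcal/mol.

In its class, 343 steps computed alike, the same change comes to +3.6 kcal/mol in the median and to between +0.9 kcal/mol and +6.6 kcal/mol in eight of ten: this step lies inside that span.

For a next step computed alike expect the barrier at ωB97M-V/def2-TZVP within 3.0 kcal/mol of its barrier at B3LYP-D3(BJ)/def2-SVP plus the class's median: eight of ten or more of the counted steps lay inside.

Taken as it is, this step's barrier at B3LYP-D3(BJ)/def2-SVP misses the one at ωB97M-V/def2-TZVP by 1.9 kcal/mol; with the median added it reads 84.8 kcal/mol and misses by 1.7 kcal/mol: within the allowance.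

This step is itself among the 343 steps counted.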